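Which atoms join, and which bonds change, in the step `[N-:3]=[N+:1]=[O:5].C[C:9]#[C:7]c1cccc(F)c1>>C[c:9]1[n:3][n:1][o:5][c:7]1-c1cccc(F)c1`? As drawn, from left to right, this step is a 1,3-dipolar cycloaddition of nitrous oxide to an alkyne. The alkyne carbons C7 and C9 each carry one group: C9 bears a methyl group, and C7 bears a phenyl ring with a fluorine meta to the point of attachment. Nitrous oxide, `[N-:3]=[N+:1]=[O:5]`, is a chain of three atoms with N1 in the middle, a formal positive charge on N1 and a formal negative charge on N3; its two ends, O5 and N3, are the atoms that meet the alkyne. Two bonds form: O5-C7 joins the oxygen end to the carbon with the phenyl ring, and N3-C9 joins the nitrogen end to the carbon with the methyl group. C7-C9 is drawn as a triple bond in the alkyne, and O5-N1 and N1-N3 are drawn as double bonds in nitrous oxide; each of these stands in the ring of the product, `Cc1nnoc1-c1cccc(F)c1`, which has five atoms. Barriers are heights above the separated molecules; every barrier here is an electronic energy at B3LYP-D3(BJ)/def2-SVP; the structures are the gas-phase ones throughout, and a solvent model is laid on them in single-point calculations. In the gas phase this step's barrier is 24.8 kcal/mol; in a conductor-like polarizable continuum model of toluene it is 25.8 kcal/mol: a change of +1.0 kcal/mol. Among the steps counted for the class, 99 in all, the median shift of the barrier is +1.0 kcal/mol; eight of ten lie between +0.8 kcal/mol and +1.3 kcal/mol; this step, itself counted, lies within that span. For a further step that belongs to this class, its barrier in the gas phase plus 1.0 kcal/mol stands for the one in the conductor-like model of toluene, plus or minus 0.3 kcal/mol (so far does the span reach from its median); the margin is as wide as the shift scatters in the class and says nothing of a model's accuracy. For the step at hand, 24.8 kcal/mol plus 1.0 kcal/mol gives 25.8 kcal/mol, the very value computed in the conductor-like model of toluene, to the tenth; the barrier in the gas phase, left as it is, lies 1.0 kcal/mol from the value computed in the conductor-like model of toluene.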